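`O=[C:6]=[CH:3]Br.CCC[CH:8]=[O:7]>>CCC[C@@H:8]1[C@@H:3](Br)[C:6](=O)[O:7]1`

`O=[C:6]=[CH:3]Br.COC(OC)[CH:8]=[O:7]>>COC(OC)[C@H:8]1[C@H:3](Br)[C:6](=O)[O:7]1`

Each of the two reactions drawn here, read from left to right, is a [2+2] cycloaddition of a ketene with a carbonyl compound to a beta-lactone.

In both reactions the ketene is the same molecule, and it joins its aldehyde partner in the same way. Its central carbon, C6, has a double bond to an oxygen and a double bond to C3, and C3 carries one hydrogen and one bromine. In each aldehyde the carbonyl carbon C8 has a double bond to O7 and carries one hydrogen. Two bonds form: C3-C8 and C6-O7. No bond breaks as drawn. C3-C6 drops to a single bond, and C8-O7 drops to a single bond. The hydrogens on C3 and C8 stay where they are. One group is changed, and it stands directly on C8, an atom that gains a bond. In the propyl member that group is a straight chain of three carbons. In the dimethoxymethyl member it is a single carbon bearing one hydrogen and two methoxy groups. Each product is a beta-lactone, a four-membered ring of three carbons and one oxygen. The ring runs C3, C6, O7, C8 and back to C3, with bromine on C3, a carbonyl oxygen on C6 and the changed group on C8.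

Every barrier below is an electronic energy in the gas phase; at 1.0 kcal/mol or less a gap counts as too close to call; the geometries come from B3LYP-D3(BJ)/def2-SVP for both levels; both members' barriers are counted from the separated molecules.

The propyl member's barrier stands at 19.2 kcal/mol and the dimethoxymethyl member's at 18.4 kcal/mol at B3LYP/def2-SVP, a gap of 0.8 kcal/mol: too close to call.

At B3LYP-D3(BJ)/def2-SVP, the propyl member has a barrier of 14.5 kcal/mol and the dimethoxymethyl member one of 11.4 kcal/mol; the gap is 3.1 kcal/mol, and the lower barrier is the dimethoxymethyl member's.

The barriers move by -4.7 kcal/mol for the propyl member and by -7.0 kcal/mol for the dimethoxymethyl member between B3LYP/def2-SVP and B3LYP-D3(BJ)/def2-SVP; the dimethoxymethyl member's barrier less the propyl member's makes a gap of -0.8 kcal/mol before the change and of -3.1 kcal/mol after, a move of 2.3 kcal/mol.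

Over 461 counted pairs, made of 357 reactions of this class, a barrier's move has a median size of 5.6 kcal/mol, a gap's move one of 0.7 kcal/mol, and eight of ten gaps move by no more than 1.4 kcal/mol; among the 356 pairs with a called gap at B3LYP/def2-SVP the order is the same at B3LYP-D3(BJ)/def2-SVP for 318, the other way round for 1 and too close to call for 37; the count takes in this pair too.

When a further pair of the class is taken up, the gap at B3LYP-D3(BJ)/def2-SVP is usually found within 1.4 kcal/mol of the gap at B3LYP/def2-SVP; against a gap's 0.7 kcal/mol, a barrier's own median move is 5.6 kcal/mol: twice as much or more; how true either level is lies outside these numbers.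

Worked on this pair: a move of 2.3 kcal/mol, beyond the allowance of 1.4 kcal/mol; at B3LYP/def2-SVP the two are too close to call; at B3LYP-D3(BJ)/def2-SVP the dimethoxymethyl member has the lower barrier.

How often such an estimate holds was counted on some computed cases of the class; for further cases it may hold less often.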